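`CO[Si](OC)(OC)[C:8](=[CH2:7])[CH2:1][Se@@:4](C)=[O:5]`

The drawing puts a trimethoxysilyl group on C8 and a methyl group on the selenium Se4, right beside the atoms that react: `CO[Si](OC)(OC)[C:8](=[CH2:7])[CH2:1][Se@@:4](C)=[O:5]>>CO[Si](OC)(OC)[C:8]([CH2:7][O:5][Se:4]C)=[CH2:1]`. As drawn, from left to right, this step is a [2,3]-sigmatropic rearrangement of an allylic sulfoxide or selenoxide (the Mislow-Evans type). The reactant `[CH2:7]=[C:8]([CH2:1][Se@@:4](C)=[O:5])[Si](OC)(OC)OC` is a selenoxide with a defined configuration at selenium. Se4 carries the methyl group, the oxygen O5, drawn with a double bond, and the methylene carbon C1. C1 is joined to C8, the central carbon of the allyl unit, and C8 holds the double bond to the terminal methylene carbon C7. The silyl group stands on that central carbon, with three methoxy groups on silicon. At the ends of the allyl unit, C7-O5 forms and C1-Se4 breaks. Within the unit, C8-C1 rises to a double bond and C7-C8 drops to a single bond, while Se4-O5 drops to a single bond. At the saddle point the reacting atoms form a ring of five atoms. New in the product `[CH2:1]=[C:8]([CH2:7][O:5][Se:4]C)[Si](OC)(OC)OC` are a terminal alkene at C1 and an oxygen on C7 that links it to selenium, which is no longer a stereocentre. Gas phase, electronic energies, barriers from the reactant at its lowest located minimum; the geometries come from B3LYP-D3(BJ)/def2-SVP. 9.9 kcal/mol at B3LYP/def2-SVP, 11.3 kcal/mol at B3LYP-D3(BJ)/def2-SVP: this step's barrier moves by +1.4 kcal/mol between the two. For that change the class's median is -0.8 kcal/mol over 115 steps computed alike; eight of ten lie between -1.5 kcal/mol and +0.1 kcal/mol; this step lies over the upper end of that span. Here the allowance outweighs the class's median move, -0.8 kcal/mol; what carries over to a next step computed alike is the barrier at B3LYP/def2-SVP plus the class's median, with an allowance of 0.9 kcal/mol, as an estimate of the barrier at B3LYP-D3(BJ)/def2-SVP: eight of ten or more of the counted steps lay inside. Left as it stands, this step's 9.9 kcal/mol at B3LYP/def2-SVP lies 1.4 kcal/mol from its barrier at B3LYP-D3(BJ)/def2-SVP; the class's median added gives a sum of 9.1 kcal/mol, 2.2 kcal/mol away: outside the allowance; for this one step adding the median widens the miss. The 115 steps counted do not include this step.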